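The drawing `C/[N+:4]([CH2-:6])=[CH:7]/C#N.C[C:3]#[C:2]Br>>C[N:4]1[CH2:6][C:3](C)=[C:2](Br)[C@H:7]1C#N` places a cyano group and one hydrogen on C7 of the ylide, and the neighbouring N4 carries a methyl group and the formal positive charge. The other end of the ylide, C6, is a methylene carbon with the formal negative charge. On the alkyne, C2 bears bromine and C3 bears a methyl group.

The step drawn here, read from left to right, is a 1,3-dipolar cycloaddition of an azomethine ylide to an alkyne.

Two bonds form. C7-C2 joins the cyano-bearing carbon of the ylide to the bromine-bearing carbon of the alkyne, and C6-C3 joins the methylene carbon to the methyl-bearing carbon of the alkyne. The product contains a five-membered ring of N4, C6, C3, C2 and C7. C2-C3, a triple bond in the alkyne, is a double bond in that ring. The double bond between the nitrogen and C7 in the ylide is a single bond in the product, which carries no formal charges. C7 is bonded there to C2, N4, the cyano group and hydrogen, and it is drawn as a stereocentre of one configuration.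

Each barrier stands above the separated molecules; the geometries are those optimised in the gas phase, and a solvent model enters by single-point energies on them; all barriers rest on electronic energies from B3LYP-D3(BJ)/def2-SVP. The barrier of this step is 2.7 kcal/mol in the gas phase, 4.6 kcal/mol in a conductor-like polarizable continuum model of acetonitrile, and the shift is +1.9 kcal/mol. In the class as counted, 142 steps, the same change of medium shifts the barrier by +2.6 kcal/mol in the median, and by +1.8 kcal/mol to +3.2 kcal/mol in eight of ten; this step, itself counted, lies within that span. With a further step of the class in view, the barrier in the gas phase plus 2.6 kcal/mol serves as the estimate of the one in the conductor-like model of acetonitrile; the margin on that is 0.8 kcal/mol, the span's greatest distance from the median; such a margin leaves the continuum model's own error aside. For the step at hand, 2.7 kcal/mol plus 2.6 kcal/mol gives 5.3 kcal/mol, while the conductor-like model of acetonitrile gives 4.6 kcal/mol, and that leaves 0.7 kcal/mol, inside the margin; with nothing added the gap would be 1.9 kcal/mol.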